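In `[BH3-:9][NH3+:5].CC(C)(CC#N)[CH:6]=[O:2]>>[BH2:9][NH2:5].CC(C)(CC#N)[CH2:6][OH:2]`, the reacting atoms on the left carry these groups: B9 holds H9, two further hydrogens and N5, and bears a formal negative charge, while N5 holds H5 and two further hydrogens and bears a formal positive charge. C6, the aldehyde carbon, is double-bonded to O2 and holds one hydrogen and a carbon that bears two methyl groups and a methylene group linked to a cyano group. The step drawn here, read from left to right, is a transfer of two hydrogens from an amine borane to a carbonyl group. The two molecules on the left are ammonia borane, `[BH3-:9][NH3+:5]`, and the aldehyde `CC(C)([CH:6]=[O:2])CC#N`. On the right stand aminoborane, `[BH2:9][NH2:5]`, and the alcohol `CC(C)([CH2:6][OH:2])CC#N`. The new bonds are H5-O2 and H9-C6. H5-N5 and B9-H9 are gone: H5 passes from N5 to O2, and H9 passes from B9 to C6. C6-O2 drops to a single bond. In the alcohol, C6 holds the former H9, its original hydrogen, O2 and the carbon bearing the two methyl groups, and O2 holds the former H5 as a hydroxyl group. B9 and N5 each hold two hydrogens in aminoborane and carry no formal charge.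

By reaction energy is meant the difference between the separate, relaxed molecules of the two sides; the energies are electronic, in the gas phase; the geometries come from B3LYP-D3(BJ)/def2-SVP and stay the same at both levels. At M06-2X/def2-TZVP this step's reaction energy is -26.6 kcal/mol; at ωB97M-V/def2-TZVP it is -24.3 kcal/mol: a shift of +2.3 kcal/mol. Among the 296 steps counted for this class, the shift has a median of +2.3 kcal/mol, eight of ten from +2.0 kcal/mol to +2.7 kcal/mol; this step, one of those counted, lies inside that span. For a further step of this class, the estimate of the reaction energy at ωB97M-V/def2-TZVP is the value at M06-2X/def2-TZVP plus 2.3 kcal/mol, allowing 0.4 kcal/mol, as far as that span reaches from the median; what the margin covers is the shift's spread among the counted steps, not the error of either level. On this step -26.6 kcal/mol plus 2.3 kcal/mol gives -24.3 kcal/mol, which is the value computed at ωB97M-V/def2-TZVP to the tenth.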